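Start at the reactant end of the path, where no bond has started to change and the chain is still open. The step as drawn: `CC(=O)O/[CH:3]=[CH:2]/COC/[CH:4]=[CH:9]/[CH:1]=[CH2:7]>>CC(=O)O[C@H:3]1[CH2:7][CH:1]=[CH:9][C@H:4]2COC[C@@H:2]21`. The step drawn here, read from left to right, is an intramolecular Diels-Alder reaction.

Reading the reactant from the acetate end: an acetoxy group hangs through its single-bonded oxygen on C3, and C3 has one hydrogen and a double bond to C2. That pair, C3 and C2, is the dienophile. C2 carries one hydrogen and a methylene group; this methylene runs to an ether oxygen, then to a second methylene, and that one sits on C4. So the tether between C2 and C4 is three atoms long, methylene, oxygen, methylene, and it bears no substituent. C4 opens the diene: C4 is double-bonded to C9, C9 is singly bonded to C1, and C1 is double-bonded to C7. C7 is the bare methylene end, with two hydrogens and no other group. C9 and C1 carry one hydrogen each. Note for later: the two ends of the diene differ, tethered at C4 and unsubstituted at C7, and the two dienophile carbons differ as well, acetoxy at C3 and tether at C2.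

Now the bonds. Two bonds form: C7-C3 joins the bare end of the diene to the acetoxy-bearing carbon, and C4-C2 joins the tethered end to the tethered dienophile carbon. C1-C9 rises to a double bond. C7-C1, C9-C4 and C3-C2 each drop to a single bond. The acetoxy group and the ether oxygen come through unchanged.

The product is bicyclic. C3, C7, C1, C9, C4 and C2 make a six-membered carbocycle whose one double bond is C1-C9. C4 and C2 are neighbours in that ring and also belong to a five-membered ring closed by the tether, a tetrahydrofuran. C7 is now a ring methylene between C3 and C1. C3 still holds the acetoxy group and one hydrogen, and it sits beside the ring-fusion carbon C2. C3, C4 and C2 are the three stereocentres of the product as drawn.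

How far a bond has come means the share that it has made of its change in Wiberg bond order between the path's two ends; energies are electronic, at B3LYP-D3(BJ)/def2-SVP, in the gas phase, counted from the minimum at the reactant end of the path. This step's barrier is 22.3 kcal/mol and its reaction energy -36.4 kcal/mol. At the saddle point C7-C3 measures 2.35 Å (bond order 0.33) and C4-C2 measures 2.14 Å (bond order 0.37). The 166 steps of its class, computed alike, have a median of 35% for how far the two forming bonds have come at the saddle point, and eight of ten lie between 33% and 38%; here it is 36% on the mean: this step lies inside that span. These steps split at their median reaction energy, -36.3 kcal/mol: the more downhill half has its saddle points at a median of 34%, the other half at 37%: in this class the bonds have come less far at the saddle points of the more downhill steps; this step is of the more downhill half. Its class beside two others computed alike, in the order of their median reaction energies; each gives that median and the median of how far the bonds have come at the saddle points: this step's class, 166 steps: -36.3 kcal/mol, 35%; a cycloreversion of a primary ozonide to a carbonyl oxide and a carbonyl compound, 32 steps: -10.1 kcal/mol, 54%; a loss of carbon monoxide from a furan-2,3-dione to an alpha-oxoketene, 158 steps: +18.8 kcal/mol, 69%. Within 3 points of the median of this step's class: there lie eight of ten or more of its steps, and so much a next step of the class has to allow for; less far the more downhill that next step is.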